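I start with the groups on the reacting atoms in `C1CC1[N+:4](=[CH2:5])[O-:6].C1COC([C:2]#[N:9])O1>>C1COC([C:2]2=[N:9][CH2:5][N:4](C3CC3)[O:6]2)O1`. N4 carries a cyclopropyl ring and a formal plus charge. C5 is a methylene end on that nitrogen, and O6 bears the formal minus charge. In the other partner, N9 is the open end of the cyano group. C2 sits on a ring carbon that bears two oxygens. That ring has five members. Two new bonds must form, C5-N9 and O6-C2. Then C5-N4 drops to a single bond, and C2-N9 drops from a triple to a double bond. The product holds a new five-membered ring with nitrogen, carbon and oxygen in it.

As drawn, from left to right, this step is a 1,3-dipolar cycloaddition of a nitrone to a nitrile.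

How high is the climb to the saddle point, and which kind of energy is being quoted when somebody names one figure? What happens to that figure when the method or the medium changes?

Energies are given in electronic energy at ωB97M-V/def2-TZVP//B3LYP-D3(BJ)/def2-SVP in the gas phase, unless something else is named, and a barrier is counted from the separated molecules. On that footing the step has a 10.0 kcal/mol barrier in electronic energy above the separated molecules at ωB97M-V/def2-TZVP//B3LYP-D3(BJ)/def2-SVP in the gas phase. With the zero-point term included, the saddle point carries an 11.8 kcal/mol barrier in electronic energy with zero-point energy above the separated molecules at ωB97M-V/def2-TZVP//B3LYP-D3(BJ)/def2-SVP in the gas phase. Enthalpy gives an 11.1 kcal/mol barrier in enthalpy above the separated molecules at ωB97M-V/def2-TZVP//B3LYP-D3(BJ)/def2-SVP in the gas phase. Free energy brings a 25.0 kcal/mol barrier in free energy (harmonic, 1 atm) above the separated molecules at ωB97M-V/def2-TZVP//B3LYP-D3(BJ)/def2-SVP in the gas phase.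

The treatment of low modes after Grimme places each vibration's entropy between that of a harmonic oscillator and that of a free rotor, nearer the rotor the softer the vibration, and it keeps zero-point energy and enthalpy harmonic. Treated that way, the step has a 25.5 kcal/mol barrier in free energy (low modes after Grimme, 1 atm) above the separated molecules at ωB97M-V/def2-TZVP//B3LYP-D3(BJ)/def2-SVP in the gas phase. The other standard state gives a 23.1 kcal/mol barrier in free energy (harmonic, 1 M) above the separated molecules at ωB97M-V/def2-TZVP//B3LYP-D3(BJ)/def2-SVP in the gas phase and, with the low modes treated, a 23.6 kcal/mol barrier in free energy (low modes after Grimme, 1 M) above the separated molecules at ωB97M-V/def2-TZVP//B3LYP-D3(BJ)/def2-SVP in the gas phase.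

Now the method. Keeping the structures of the saddle point and of the minima on both sides as B3LYP-D3(BJ)/def2-SVP gave them, the barrier in electronic energy above the separated molecules in the gas phase is 6.1 kcal/mol at B3LYP-D3(BJ)/def2-SVP, 7.7 kcal/mol at ωB97X-D/def2-SVP, 12.9 kcal/mol at ωB97X-D/def2-TZVP and 10.0 kcal/mol at ωB97M-V/def2-TZVP. Set beside the geometry's own method, in electronic energy in the gas phase, the change from B3LYP-D3(BJ)/def2-SVP to ωB97X-D/def2-SVP//B3LYP-D3(BJ)/def2-SVP raises the barrier, counted from the separated molecules, by 1.6 kcal/mol. In the same comparison, in electronic energy in the gas phase, the change from B3LYP-D3(BJ)/def2-SVP to ωB97X-D/def2-TZVP//B3LYP-D3(BJ)/def2-SVP raises the barrier, counted from the separated molecules, by 6.8 kcal/mol.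

Solvent comes last, with four continuum treatments to go through. For the polar medium, going from the gas phase to a conductor-like polarizable continuum model of acetonitrile at B3LYP-D3(BJ)/def2-SVP, in electronic energy, raises the barrier, counted from the separated molecules, by 4.1 kcal/mol, and going from the gas phase to the SMD (solvation model based on density) continuum model of acetonitrile at B3LYP-D3(BJ)/def2-SVP, in electronic energy, raises the barrier, counted from the separated molecules, by 3.1 kcal/mol. For the other medium, going from the gas phase to a conductor-like polarizable continuum model of toluene at B3LYP-D3(BJ)/def2-SVP, in electronic energy, raises the barrier, counted from the separated molecules, by 2.2 kcal/mol, and going from the gas phase to the SMD (solvation model based on density) continuum model of toluene at B3LYP-D3(BJ)/def2-SVP, in electronic energy, raises the barrier, counted from the separated molecules, by 1.9 kcal/mol.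

Where does the step lead? The path shows a -17.7 kcal/mol reaction energy in electronic energy between the minima at the two ends of the path at B3LYP-D3(BJ)/def2-SVP in the gas phase. It ends with a -20.1 kcal/mol reaction energy in electronic energy between the minima at the two ends of the path at ωB97M-V/def2-TZVP//B3LYP-D3(BJ)/def2-SVP in the gas phase.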